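The question is how high the barrier of the step below stands at each of three levels of theory, and what each further level does to it.

The step is drawn as `O=C(C(F)(F)F)/[CH:2]=[S+:6]/[O-:5].CC(=O)OCC[C:4]#[CH:9]>>CC(=O)OCC[C:4]1=[CH:9][C@@H:2](C(=O)C(F)(F)F)[S:6][O:5]1`. On the left, C2 carries one hydrogen and a carbonyl group that bears a trifluoromethyl group. C2 is double-bonded to S6, which holds the formal positive charge, and S6 is bonded to O5, which holds the formal negative charge. In the alkyne, C9 is the terminal carbon with its hydrogen, and C4 carries a chain of two methylene groups that ends in the oxygen of an acetate ester. As drawn, from left to right, this step is a 1,3-dipolar cycloaddition of a sulfine (a thiocarbonyl oxide) to an alkyne. This sulfine has two forms, and this step starts from the one with the larger group on carbon across from the oxygen; its barrier and reaction energy count from that form alone.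

Two bonds form, C2-C9 and O5-C4, and they close a ring of C2, C9, C4, O5 and S6. C2-S6 drops to a single bond, and the triple bond C9-C4 becomes a double bond. At the saddle point the reacting atoms form a ring of five atoms, and the arrangement is s-cis: the oxygen of the carbonyl group on C2 stands on the same side of its bond to C2 as the double bond C2-S6. That saddle point and the minima on both sides were optimised at B3LYP-D3(BJ)/def2-SVP in the gas phase; every other level here is a single point on those geometries.

What does each of the other levels do to the barrier, how high is the barrier at each, and what is the energy of the whole step? What follows is electronic energy at B3LYP-D3(BJ)/def2-SVP in the gas phase, with each barrier counted from the separated molecules, wherever nothing else is named. For the level that differs in its basis set alone, the calculation states that from B3LYP-D3(BJ)/def2-SVP to B3LYP-D3(BJ)/6-31G(d)//B3LYP-D3(BJ)/def2-SVP the barrier, counted from the separated molecules, moves by 0.0 kcal/mol: the two values count as about the same; both barriers are in electronic energy in the gas phase. Single points at the level that differs in functional and basis set alike show that with B3LYP-D3(BJ)/def2-SVP as the reference, PBE0-D3(BJ)/def2-TZVP//B3LYP-D3(BJ)/def2-SVP gives a barrier, counted from the separated molecules, that is 9.3 kcal/mol higher, in electronic energy in the gas phase.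

And the barriers themselves? In the calculation, level after level on the same structures (the saddle point and the minima on both sides, from B3LYP-D3(BJ)/def2-SVP), the barrier in electronic energy above the separated molecules in the gas phase reads 6.4 kcal/mol at B3LYP-D3(BJ)/def2-SVP, 6.4 kcal/mol at B3LYP-D3(BJ)/6-31G(d) and 15.7 kcal/mol at PBE0-D3(BJ)/def2-TZVP.

Now the whole step, from the two reactants to the ring. The calculation arrives at a reaction energy of -66.3 kcal/mol in electronic energy between the separate, relaxed molecules of the two sides at B3LYP-D3(BJ)/def2-SVP in the gas phase. Beside it stands a reaction energy of -64.6 kcal/mol in electronic energy between the separate, relaxed molecules of the two sides at B3LYP-D3(BJ)/6-31G(d)//B3LYP-D3(BJ)/def2-SVP in the gas phase. The third level yields a reaction energy of -55.8 kcal/mol in electronic energy between the separate, relaxed molecules of the two sides at PBE0-D3(BJ)/def2-TZVP//B3LYP-D3(BJ)/def2-SVP in the gas phase.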